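What has to be made and broken in `COC(=O)Cc1ccc[n:6]c1.[CH2:2]1[O:1][O:7]1>>COC(=O)Cc1ccc[n+:6]([O-:1])c1.[CH2:2]=[O:7]`, and how firmly can I hold on to the number that comes with this step?

Let us take the bonds one at a time. N6-O1 is the one bond that forms, and O1-O7 and O1-C2 are the two that break. The step drawn here, read from left to right, is an oxidation of a pyridine at nitrogen to its N-oxide by a dioxirane.

Two molecules stand on the left. The pyridine `COC(=O)Cc1ccc[n:6]c1` has a six-membered ring with N6 as its one ring nitrogen. N6 is bonded to two ring carbons and carries neither a hydrogen nor a formal charge. One ring carbon separates N6 from the carbon that bears the side chain, a methylene group joined to a methyl ester. The dioxirane `[CH2:2]1[O:1][O:7]1` is a three-membered ring of C2, O1 and O7, and C2 carries two hydrogens.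

On the right, O1 has passed to N6. In `COC(=O)Cc1ccc[n+:6]([O-:1])c1` it is bonded to N6 alone, with a negative formal charge on O1 and a positive formal charge on N6. The second product is formaldehyde, `[CH2:2]=[O:7]`, made of C2 and O7: O7-C2 rises to a double bond.

Reaction energies are differences between the separate, relaxed molecules of the two sides; one set of geometries, optimised at B3LYP-D3(BJ)/def2-SVP, serves both levels; all energies are electronic energies in the gas phase. This step's reaction energy is -33.4 kcal/mol at B3LYP/def2-SVP and -34.2 kcal/mol at B3LYP-D3(BJ)/def2-SVP: the reaction energy shifts by -0.8 kcal/mol. Within the class, over 36 counted steps, the shift has a median of -0.7 kcal/mol, eight of ten from -1.3 kcal/mol to -0.3 kcal/mol; this step, one of those counted, lies inside that span. On a further step of the class, take 0.7 kcal/mol off its reaction energy at B3LYP/def2-SVP to estimate the one at B3LYP-D3(BJ)/def2-SVP, give or take 0.6 kcal/mol (how far that span reaches from its median); what the margin covers is the shift's spread among the counted steps, not the error of either level; a margin of more than half the median (0.6 kcal/mol on 0.7 kcal/mol) leaves the sign of the shift settled in eight cases of ten and its size open between -1.3 kcal/mol and -0.3 kcal/mol: what carries over is which way, not how far. For this step the rule yields -33.4 kcal/mol less 0.7 kcal/mol, that is -34.1 kcal/mol; the value computed at B3LYP-D3(BJ)/def2-SVP is -34.2 kcal/mol, 0.1 kcal/mol away, inside the margin; without the median shift the two values lie 0.8 kcal/mol apart. On the same geometries the more reliable ωB97M-V/def2-TZVP gives this step a reaction energy of -27.2 kcal/mol.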